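Which bonds have to be made here, and which have to give way? The step as drawn is `c1ccc([C:9]2=[CH:3]C[CH:5]=[CH:6]2)cc1.FC(F)[CH:2]=[O:4]>>FC(F)[C@H:2]1[C@H:3]2C[C@H:5]([CH:6]=[C:9]2c2ccccc2)[O:4]1`. Two bonds form: C3-C2 and C5-O4. C2-O4 drops to a single bond, C3-C9 and C6-C5 each drop to a single bond, and C9-C6 rises to a double bond. The phenyl group stands on C9 and the difluoromethyl group on C2. The step drawn here, read from left to right, is a hetero-Diels-Alder reaction of a diene with a heterodienophile.

A sceptic wants to know where any energy for this step comes from. The saddle point and the minima on both sides were optimised at B3LYP-D3(BJ)/def2-SVP, and every other level named below is a single point on those structures. At that saddle point the reacting atoms form a ring of six atoms, and the shape is exo, with the difluoromethyl group as the reference. How high is the barrier, then, and how far does the number depend on the level that tells it? Which way does each other level shift it? Here the level is B3LYP-D3(BJ)/def2-SVP in the gas phase, energies are told in electronic energy and a barrier is measured from the separated molecules, save where something else is named.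

Begin with the shifts, one name after another. What does B3LYP/6-31G(d) do to the barrier? Set against B3LYP-D3(BJ)/def2-SVP, B3LYP/6-31G(d)//B3LYP-D3(BJ)/def2-SVP raises the barrier, counted from the separated molecules, by 6.7 kcal/mol; both barriers are in electronic energy in the gas phase. And PBE0-D3(BJ)/def2-SVP, which keeps the basis set of the optimisation? Set against B3LYP-D3(BJ)/def2-SVP, PBE0-D3(BJ)/def2-SVP//B3LYP-D3(BJ)/def2-SVP lowers the barrier, counted from the separated molecules, by 2.7 kcal/mol; both barriers are in electronic energy in the gas phase. Two levels remain, one name with two basis sets. The smaller question comes from ωB97X-D/6-311+G(d,p): what happens there? Set against B3LYP-D3(BJ)/def2-SVP, ωB97X-D/6-311+G(d,p)//B3LYP-D3(BJ)/def2-SVP raises the barrier, counted from the separated molecules, by 5.6 kcal/mol; both barriers are in electronic energy in the gas phase. Then the other basis set has to be asked about as well. Set against B3LYP-D3(BJ)/def2-SVP, ωB97X-D/def2-TZVP//B3LYP-D3(BJ)/def2-SVP raises the barrier, counted from the separated molecules, by 7.9 kcal/mol; both barriers are in electronic energy in the gas phase.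

A shift alone leaves open what the barrier is, so the values themselves have to be brought in, in the same order of levels. The starting value is a barrier that comes to 5.0 kcal/mol in electronic energy above the separated molecules at B3LYP-D3(BJ)/def2-SVP in the gas phase. Next in line stands a barrier that comes to 11.7 kcal/mol in electronic energy above the separated molecules at B3LYP/6-31G(d)//B3LYP-D3(BJ)/def2-SVP in the gas phase. The calculation then has a barrier that comes to 2.3 kcal/mol in electronic energy above the separated molecules at PBE0-D3(BJ)/def2-SVP//B3LYP-D3(BJ)/def2-SVP in the gas phase. For the third name there is a barrier that comes to 10.6 kcal/mol in electronic energy above the separated molecules at ωB97X-D/6-311+G(d,p)//B3LYP-D3(BJ)/def2-SVP in the gas phase. Its second basis set brings a barrier that comes to 12.9 kcal/mol in electronic energy above the separated molecules at ωB97X-D/def2-TZVP//B3LYP-D3(BJ)/def2-SVP in the gas phase.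

One thing is still unknown: where do the two ends of the path lie relative to each other, once each side is relaxed? The optimisation's own level assigns the step a -19.8 kcal/mol reaction energy in electronic energy between the separate, relaxed molecules of the two sides at B3LYP-D3(BJ)/def2-SVP in the gas phase. Taking the levels in the order used so far, the next value is a -13.4 kcal/mol reaction energy in electronic energy between the separate, relaxed molecules of the two sides at B3LYP/6-31G(d)//B3LYP-D3(BJ)/def2-SVP in the gas phase. After that stands a -28.4 kcal/mol reaction energy in electronic energy between the separate, relaxed molecules of the two sides at PBE0-D3(BJ)/def2-SVP//B3LYP-D3(BJ)/def2-SVP in the gas phase. The third name gives the step a -19.1 kcal/mol reaction energy in electronic energy between the separate, relaxed molecules of the two sides at ωB97X-D/6-311+G(d,p)//B3LYP-D3(BJ)/def2-SVP in the gas phase. For its second basis set the calculation has a -17.5 kcal/mol reaction energy in electronic energy between the separate, relaxed molecules of the two sides at ωB97X-D/def2-TZVP//B3LYP-D3(BJ)/def2-SVP in the gas phase.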